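Exam question: what is the barrier of this step, and which of its several correct numbers does the word barrier stand for?

In `c1ccc(-[c:2]2[cH:11][cH:9][c:13]([O:1][CH2:10][CH:5]=[CH2:7])[cH:4][cH:3]2)cc1>>c1ccc([C:2]2=[CH:11][C@@H:9]([CH2:7][CH:5]=[CH2:10])[C:13](=[O:1])[CH:4]=[CH:3]2)cc1`, the oxygen O1 sits on the ring carbon C13 and carries an allyl group through its methylene end C10. The ring carbon C9 stands next to C13 and bears a hydrogen, C7 is the terminal alkene carbon of the allyl group, and the phenyl group sits on C2, across the ring from C13. Reading the two sides against each other, C9-C7 forms and O1-C10 breaks. C13-O1 rises to a double bond, C10-C5 rises to a double bond, and C5-C7 drops to a single bond. In the ring, C9-C13 drops to a single bond and C11-C2 rises to a double bond. As drawn, from left to right, this step is a Claisen-type [3,3]-sigmatropic rearrangement of an allyl vinyl or allyl aryl ether, sulfide or amine. The optimised transition state has a ring of six atoms in the chair shape, and a bond that changes lies outside that ring.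

Two matters are open. How high is the barrier in each kind of energy? How far does it move when the geometries stay and the level of theory changes?

Unless something else is named, barriers are counted from the reactant at its lowest located minimum and given in electronic energy, in the gas phase, at ωB97M-V/def2-TZVP//B3LYP-D3(BJ)/def2-SVP. On that footing the step has a 40.5 kcal/mol barrier at ωB97M-V/def2-TZVP//B3LYP-D3(BJ)/def2-SVP in the gas phase, in electronic energy, above the reactant at its lowest located minimum.

Zero-point energy is the energy of vibration that a molecule keeps even in its lowest vibrational state. With that term included, the calculation has a 39.0 kcal/mol barrier at ωB97M-V/def2-TZVP//B3LYP-D3(BJ)/def2-SVP in the gas phase, in electronic energy with zero-point energy, above the reactant at its lowest located minimum. Enthalpy brings a 38.6 kcal/mol barrier at ωB97M-V/def2-TZVP//B3LYP-D3(BJ)/def2-SVP in the gas phase, in enthalpy, above the reactant at its lowest located minimum. The next kind of energy gives a 40.0 kcal/mol barrier at ωB97M-V/def2-TZVP//B3LYP-D3(BJ)/def2-SVP in the gas phase, in free energy (harmonic, 1 atm), above the reactant at its lowest located minimum. A change of standard state gives a 40.0 kcal/mol barrier at ωB97M-V/def2-TZVP//B3LYP-D3(BJ)/def2-SVP in the gas phase, in free energy (harmonic, 1 M), above the reactant at its lowest located minimum. The treatment of the low modes gives a 39.5 kcal/mol barrier at ωB97M-V/def2-TZVP//B3LYP-D3(BJ)/def2-SVP in the gas phase, in free energy (low modes after Grimme, 1 atm), above the reactant at its lowest located minimum. With the same treatment and the other standard state, the step has a 39.5 kcal/mol barrier at ωB97M-V/def2-TZVP//B3LYP-D3(BJ)/def2-SVP in the gas phase, in free energy (low modes after Grimme, 1 M), above the reactant at its lowest located minimum.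

Now the levels of theory, side by side: keeping the structures of the saddle point and of the minima on both sides as B3LYP-D3(BJ)/def2-SVP gave them, the barrier in electronic energy above the reactant at its lowest located minimum in the gas phase is 34.5 kcal/mol at B3LYP-D3(BJ)/def2-SVP, 40.3 kcal/mol at M06-2X/6-311+G(d,p), 37.8 kcal/mol at PBE0-D3(BJ)/def2-SVP, 39.0 kcal/mol at ωB97X-D/6-311+G(d,p) and 40.5 kcal/mol at ωB97M-V/def2-TZVP. Each can also be set against the level that produced the geometries. For the first comparison, from B3LYP-D3(BJ)/def2-SVP to M06-2X/6-311+G(d,p)//B3LYP-D3(BJ)/def2-SVP the barrier, counted from the reactant at its lowest located minimum, rises by 5.8 kcal/mol; both barriers are in electronic energy in the gas phase. For the second, from B3LYP-D3(BJ)/def2-SVP to PBE0-D3(BJ)/def2-SVP//B3LYP-D3(BJ)/def2-SVP the barrier, counted from the reactant at its lowest located minimum, rises by 3.3 kcal/mol; both barriers are in electronic energy in the gas phase. For the third, from B3LYP-D3(BJ)/def2-SVP to ωB97X-D/6-311+G(d,p)//B3LYP-D3(BJ)/def2-SVP the barrier, counted from the reactant at its lowest located minimum, rises by 4.5 kcal/mol; both barriers are in electronic energy in the gas phase.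

Where does the step lead?

The step has a 12.5 kcal/mol reaction energy at B3LYP-D3(BJ)/def2-SVP in the gas phase, in electronic energy, between the minima at the two ends of the path. It has a 10.7 kcal/mol reaction energy at ωB97M-V/def2-TZVP//B3LYP-D3(BJ)/def2-SVP in the gas phase, in electronic energy, between the minima at the two ends of the path.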